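How high is the barrier of `C/[N:5]=[CH:7]\N[O:8][C:6](N)=O>>C[N:5]([C:6](N)=O)[CH:7]1N[O:8]1` at two levels of calculation, and what does that say for a next step of its kind?

C6-N5 and C7-O8 have to be made, C6-O8 has to be broken, and C7-N5 drops to a single bond. A class here gathers steps in which the same bonds change; in this step a carbon-nitrogen bond forms, a carbon-oxygen bond forms, a carbon-oxygen bond breaks and a carbon-nitrogen double bond becomes a single bond; its fellow members are steps that start from one molecule, from a public data set, recomputed here. Of a structure only the changing bonds, and which of them have an atom in common, decide on membership; 9 non-hydrogen atoms is the largest member's size.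

Let us read the drawing slowly. The reactant is an open chain with no ring in it. N5 carries a methyl group and stands in a double bond to C7. C7 carries one hydrogen and an unlabelled nitrogen, and that nitrogen, with one hydrogen of its own, is bonded to O8. O8 is the link to C6, and C6 carries an amino group and a doubly bonded oxygen. At the saddle point the reacting atoms N5, C6, O8 and C7 form a ring of four atoms. New in the product is a ring of three atoms: C7, O8 and the unlabelled nitrogen. C7 now bears its hydrogen, N5, O8 and that nitrogen. N5 bears the methyl group, C6 and C7 on single bonds, and C6 bears N5, the amino group and the doubly bonded oxygen.

Geometries from B3LYP-D3(BJ)/def2-SVP; on them electronic energies in the gas phase, barriers from the minimum at the reactant end of the path. From B3LYP-D3(BJ)/def2-SVP to ωB97M-V/def2-TZVP this step's barrier goes from 78.7 kcal/mol to 77.1 kcal/mol: by -1.6 kcal/mol. In its class, 74 steps computed alike, the same change comes to +0.9 kcal/mol in the median and to between -3.3 kcal/mol and +3.1 kcal/mol in eight of ten: this step lies inside that span. The class's median move, +0.9 kcal/mol, is smaller than the allowance, so it is the allowance that counts; what carries over to a next step computed alike is the barrier at B3LYP-D3(BJ)/def2-SVP plus the class's median, with an allowance of 4.2 kcal/mol, as an estimate of the barrier at ωB97M-V/def2-TZVP: it held in eight of ten or more of these steps. With nothing added this step's barriers at B3LYP-D3(BJ)/def2-SVP and at ωB97M-V/def2-TZVP lie 1.6 kcal/mol apart; the class's median added gives a sum of 79.6 kcal/mol, 2.5 kcal/mol away: within the allowance; for this one step adding the median widens the miss. This step is one of the 74 steps counted.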